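`C[N-:6][N+:7]#[C:2]C(F)(F)F.C[C:8]#[CH:1]>>C[n:6]1[n:7][c:2](C(F)(F)F)[c:8](C)[cH:1]1`

`C[N-:6][N+:7]#[C:2]c1ccc(F)cc1.C[C:8]#[CH:1]>>C[n:6]1[n:7][c:2](-c2ccc(F)cc2)[c:8](C)[cH:1]1`

The two reactions drawn here belong to one class: read from left to right, each is a 1,3-dipolar cycloaddition of a nitrile imine to an alkyne.

The two drawings differ at one position: the group on C2 is a trifluoromethyl group in the trifluoromethyl member and a 4-fluorophenyl group in the 4-fluorophenyl member. Every other atom is drawn alike. In each member the nitrile imine presents a chain of three atoms, C2, N7 and N6: C2 carries the varied group and is triple-bonded to N7, which bears the positive formal charge, while N6 bears the negative formal charge and a methyl group. The alkyne, the same molecule in both members, is propyne, with the triple bond C8-C1; C8 carries a methyl group and C1 a hydrogen. Two bonds form in both reactions: C2-C8 joins the carbon end of the nitrile imine to the methyl-bearing alkyne carbon, and N6-C1 joins the nitrogen end to the terminal alkyne carbon. As drawn, no bond breaks. The varied group stands directly on an atom of a forming bond, C2 being one end of C2-C8. Each product is a neutral pyrazole, a ring of five atoms in the order N6, N7, C2, C8, C1, with methyl groups on N6 and C8 and the varied group on C2.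

The kind of energy and the medium stay the same throughout: electronic energy, in the gas phase; at 1.0 kcal/mol or less a gap counts as too close to call; either member's barrier starts from the separated molecules; each structure is the one optimised at B3LYP-D3(BJ)/def2-SVP, whatever the level of its energy.

For the trifluoromethyl member the barrier at B3LYP/def2-SVP is 10.8 kcal/mol, for the 4-fluorophenyl member it is 12.5 kcal/mol, a gap of 1.7 kcal/mol with the trifluoromethyl member as the lower.

At B3LYP-D3(BJ)/def2-SVP, the trifluoromethyl member has a barrier of 5.0 kcal/mol and the 4-fluorophenyl member one of 5.8 kcal/mol: 0.8 kcal/mol apart, and so too close to call.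

With the change of level the trifluoromethyl member's barrier moves by -5.8 kcal/mol and the 4-fluorophenyl member's by -6.7 kcal/mol: the gap (the 4-fluorophenyl member's barrier less the trifluoromethyl member's) goes from +1.7 kcal/mol to +0.8 kcal/mol and so moves by 0.9 kcal/mol.

Taking the counted pairs of the class together, 35 pairs of 56 reactions, 6.2 kcal/mol is the median size of a barrier's move and 0.8 kcal/mol that of a gap's; eight of ten gaps move by 1.0 kcal/mol or less; of the 21 pairs whose gap is called at B3LYP/def2-SVP, the order at B3LYP-D3(BJ)/def2-SVP is the same in 15, the reverse in none and too close to call in 6; the count takes in this pair too.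

If a further pair of this class is in question, take the gap at B3LYP/def2-SVP as the estimate of the gap at B3LYP-D3(BJ)/def2-SVP, usually to within 1.0 kcal/mol; a barrier by itself moves by 6.2 kcal/mol in the median, at least twice as far as a gap (0.8 kcal/mol); how true either level is lies outside these numbers.

This pair's gap moves by 0.9 kcal/mol, within the allowance of 1.0 kcal/mol; the pair's order, called at B3LYP/def2-SVP, comes too close to call at B3LYP-D3(BJ)/def2-SVP.

How often such an estimate holds was counted on some computed cases of the class; for further cases it may hold less often.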